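Which bonds have to be made and broken in `CC[C:1]#[N+:3][N-:2]C.C1CC1[N:6]=[CH2:5]>>CC[C:1]1=[N:3][N:2](C)[CH2:5][N:6]1C1CC1`?

As drawn, from left to right, this step is a 1,3-dipolar cycloaddition of a nitrile imine to an imine.

Two bonds form, C1-N6 and N2-C5. Each joins an end of one molecule to an end of the other. C1-N3 is drawn triple on the left and double on the right, and N6-C5 drops to a single bond. No drawn bond is lost outright.

What are the two molecules? `CC[C:1]#[N+:3][N-:2]C` is the nitrile imine, a chain of C1, N3 and N2 with a formal positive charge on N3 and a formal negative charge on N2. `[CH2:5]=[N:6]C1CC1` is the imine, in which N6 and C5 are the two atoms of the double bond.

What sits at the reacting atoms? An ethyl group stands on C1, a methyl group on N2 and a cyclopropyl group on N6. C5 is a methylene end, carrying two hydrogens.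

What stands on the product side? `CC[C:1]1=[N:3][N:2](C)[CH2:5][N:6]1C1CC1` is one molecule, built on a five-membered ring of three nitrogens and two carbons. The formal charges of N3 and N2 are absent from its drawing. Its ring atoms, in order, are C1, N3, N2, C5 and N6.

The class is one in which two molecules become one; the geometries, the harmonic frequencies and the energies all come from one level, B3LYP-D3(BJ)/def2-SVP in the gas phase; the two reaction energies told here are taken between the separate, relaxed molecules of the two sides, as the product side's energy less the reactant side's; 298.15 K, every species an ideal gas at 1 atm.

For this step the calculation gives a reaction energy of -61.8 kcal/mol in electronic energy and of -41.9 kcal/mol in free energy: its correction is +19.9 kcal/mol.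

Two molecules end as one, so free motion has turned into vibration: the entropy term alone comes to +16.1 kcal/mol; the remaining +3.8 kcal/mol of the correction comes from zero-point energy and thermal enthalpy.

Class aside, over 22,021 computed steps in which two molecules become one, none larger than 28 non-hydrogen atoms, the median of the corrections is +18.1 kcal/mol and four in five fall between +16.1 kcal/mol and +19.7 kcal/mol; a step of an unknown class can go by this: add 18.1 kcal/mol to its electronic reaction energy, give or take 2.0 kcal/mol. That count is mostly of cycloadditions, though, and a whole class of any kind can lie outside its margin, often at about 15 kcal/mol.

+19.2 kcal/mol is the median correction of 49 counted steps of this one class; four in five of them lie from +18.1 kcal/mol to +20.5 kcal/mol; this step's own correction lies inside that range.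

The finer rule puts the reaction energy in free energy of a further step of the class at its electronic reaction energy plus 19.2 kcal/mol, margin 1.3 kcal/mol, that range's farthest reach from its median; such a margin covers the correction alone and says nothing of how accurate either reaction energy is.

Here the rule by the count of molecules yields -43.7 kcal/mol and the calculation -41.9 kcal/mol: a gap of 1.8 kcal/mol, inside that rule's margin of 2.0 kcal/mol.

By the class's median, -61.8 kcal/mol plus 19.2 kcal/mol, the estimate for this step is -42.6 kcal/mol: a gap of 0.7 kcal/mol to the computed -41.9 kcal/mol, inside the class's margin of 1.3 kcal/mol; on this step the class's rule is the closer of the two.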